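Which bonds have to be made and broken in `CC(=O)c1ccc([C:7](=[O:5])/[CH:1]=[C:9](/C)[O:8][CH:4]=O)cc1>>CC(=O)c1ccc(/[C:7]([O:5][CH:4]=O)=[CH:1]/[C:9](C)=[O:8])cc1`? As drawn, from left to right, this step is a 1,5-shift of an acyl group between the two oxygens of an enol ester of a 1,3-dicarbonyl compound. O5-C4 is the bond to be made and O8-C4 the bond to be broken. Both bonds belong to one carbon, C4, and the two oxygens, O5 and O8, stand in the same molecule.

What does the reactant carry at these atoms? C4 bears one hydrogen and a doubly bonded oxygen, and its remaining bond runs to O8. This is a formyl group on O8, and the reactant is an enol formate. O8 stands on C9, which also bears a methyl group and is doubly bonded to C1. C1 bears one hydrogen and is singly bonded to C7. C7 is a ketone carbon, doubly bonded to O5 and attached to a benzene ring.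

What else stands on that ring? The ring has two substituents in para positions: C7 and an acetyl group. No atom of the ring or of the acetyl group is labelled, and no bond there is on the list of changes.

Which other bonds have to change? Four bonds of the chain from O5 to O8 change order. O5-C7 drops to a single bond, and C7-C1 rises to a double bond. C1-C9 drops to a single bond, and C9-O8 rises to a double bond. C1 keeps its hydrogen, and C4 keeps its hydrogen and its doubly bonded oxygen.

What is new in the product? The formyl group stands on O5, so the product is again an enol formate, now with the enol oxygen on the carbon that bears the benzene ring. C9 and its methyl group form a new ketone with O8. Reactant and product are isomers: no atom enters or leaves.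

Both barriers count from the reactant at its lowest located minimum, at B3LYP-D3(BJ)/def2-SVP, with geometries and harmonic frequencies of that level, as an ideal gas at 298.15 K and 1 atm; in this class one molecule passes through the saddle point. Added here are the changes in zero-point energy and thermal enthalpy and the entropy term, which is minus the temperature times the change in entropy. In electronic energy 10.3 kcal/mol, in free energy 11.2 kcal/mol: this reaction's correction comes to +0.9 kcal/mol. One molecule keeps its translation and nearly all its rotation: the entropy term alone comes to +1.8 kcal/mol. In the 213 reactions counted for this class the median correction is +0.7 kcal/mol, four in five from -0.2 kcal/mol to +1.6 kcal/mol; here it lies inside that range. Adding 0.7 kcal/mol to the electronic barrier of each of these reactions gave the one in free energy to within 0.9 kcal/mol in at least four cases in five: the margin to keep. For this reaction the sum is 11.0 kcal/mol, the computed barrier 11.2 kcal/mol: a gap of 0.2 kcal/mol, inside the margin.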